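Begin with me at the reactant end of the path, before any bond has started to change. Here is the whole reaction as drawn: `O=[c:1]1[o:8][n:3][c:6](-[c:7]2ccc(C(F)F)nc2)[o:9]1>>O=[C:1]=[O:8].FC(F)c1cc[c:7]([N:3]=[C:6]=[O:9])cn1`. The step drawn here, read from left to right, is a loss of carbon dioxide from a dioxazolone to an isocyanate (the Lossen type).

Take the left side, `O=[c:1]1[o:8][n:3][c:6](-[c:7]2ccc(C(F)F)nc2)[o:9]1`. What do you see? A ring of five atoms: go round it from C1 to O8, on to N3, on to C6, on to O9, and O9 closes back onto C1. C1 also carries an oxygen outside the ring, as a carbonyl group, so C1 is bound to three oxygen atoms in all. N3 has two neighbours, O8 and C6, and bears no group of its own. C6 is bound to N3 and O9 in the ring and to C7 outside it.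

And what is C7? It is a carbon of a pyridine ring, and it carries no hydrogen. Its two neighbours in that ring are carbons with one hydrogen each, and one of those two stands next to the ring nitrogen. A difluoromethyl group sits on the ring carbon para to C7, which is also next to the ring nitrogen.

Now the right side, where there are two molecules. One is carbon dioxide, `O=[C:1]=[O:8]`: C1 with O8 and the oxygen that stood outside the ring. The other is the isocyanate `[O:9]=[C:6]=[N:3][c:7]1ccc(C(F)F)nc1`, in which the chain runs from C7 through N3 and C6 to O9. The pyridine ring and its difluoromethyl group come through unchanged.

Which bonds must change to get from one side to the other? One bond forms: C7-N3 is the new bond. Three bonds break: C7-C6 breaks, N3-O8 breaks and C1-O9 breaks. So the pyridine ring leaves C6 and ends up on N3, while the five-membered ring opens in two places. Two more bonds stay in place and change their order: C6-O9 rises to a double bond, and O8-C1 rises to a double bond. All of this belongs to the same step.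

So how high is the saddle point, and how far have those four bonds come when the path crosses it?

Counted from the minimum at the reactant end of the path, the energies are electronic, at B3LYP-D3(BJ)/def2-SVP in the gas phase; how far a bond has come is measured by the share made of its change in Wiberg bond order from end to end of the path. This step's barrier is 42.4 kcal/mol and its reaction energy -47.4 kcal/mol. The saddle point in numbers: C7-N3 2.16 Å (bond order 0.15), C7-C6 1.53 Å (bond order 0.85), N3-O8 1.91 Å (bond order 0.36) and C1-O9 2.20 Å (bond order 0.17). On the mean the four forming and breaking bonds have come 45% of their way at the saddle point; the 255 steps of its class computed alike show a median of 45%, eight of ten between 44% and 46%: this step lies at that median. Cut in two at their median reaction energy, -46.1 kcal/mol, these steps stand so: the more downhill half has its saddle points at a median of 45%, the other half at 45%: within a point of each other: in this class the two halves do not part; this step is of the more downhill half. Beside two other classes computed alike, from the most downhill on, each with its median reaction energy and the median of how far the bonds have come at its saddle points: this step's class, 255 steps: -46.1 kcal/mol, 45%; a propargyl Claisen-type [3,3]-sigmatropic rearrangement to an allene, 150 steps: -23.1 kcal/mol, 39%; a retro-hetero-Diels-Alder loss of carbon dioxide from a 3,6-dihydro-2-pyranone to a diene, 494 steps: -0.4 kcal/mol, 53%. Within one point of the median of this step's class: there lie eight of ten or more of its steps, and so much a next step of the class has to allow for.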